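Which bonds have to be made and broken in this reaction: `CC(C)(C)O[C:3]1=[CH:2][CH2:4][N:9]=[N:5][C@H:8]1C>>CC(C)(C)O/[C:3](=[CH:8]\C)[CH:2]=[CH2:4].[N:5]#[N:9]`? Two bonds break, C8-N5 and C4-N9. No pair of atoms that stands unbonded on the left ends up bonded on the right. Every other change lies between atoms already joined: C8-C3 rises to a double bond, C2-C4 rises to a double bond, C3-C2 drops to a single bond, and N9-N5 goes from a double to a triple bond.

What does the starting ring look like? It has six members, and going round it one meets C3, C2, C4, N9, N5 and C8. C3 and C2 share the carbon-carbon double bond, and N9 and N5 share the nitrogen-nitrogen double bond. C4 is a methylene group joined to N9. C8 is joined to N5 and carries a hydrogen and a methyl group, and it is the one stereocentre of the molecule. C3 carries the tert-butoxy group through its oxygen.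

What is left when both carbon-nitrogen bonds are gone? The two nitrogens leave as dinitrogen, `N#N`. The four carbons remain as an open chain, C8, C3, C2, C4, which is the diene `[CH2:4]=[CH:2]/[C:3](=[CH:8]/C)OC(C)(C)C`. The double bond of the ring stood in the middle of this chain. In the diene the middle link is single and the two double bonds flank it, so C4 ends as a terminal methylene group and C8 is a stereocentre no longer.

Do the substituents take part? The oxygen stays on C3 and the methyl group stays on C8. No hydrogen moves from one carbon to another, and no bond to either group changes.

How high is the barrier to this ring opening?

Energies are electronic, at B3LYP-D3(BJ)/def2-SVP; the barrier is counted from the minimum at the reactant end of the path; each number in a solvent rests on single points at the gas-phase geometries and is set against the gas phase; 0.5 kcal/mol or less counts as about the same. The calculation finds a barrier of 9.9 kcal/mol in the gas phase.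

In acetonitrile the conductor-like model raises the barrier by 1.5 kcal/mol and SMD raises it by 2.2 kcal/mol. In toluene the conductor-like model raises the barrier by 0.8 kcal/mol and SMD raises it by 1.3 kcal/mol. In the conductor-like model the barrier comes out 0.7 kcal/mol higher in acetonitrile than in toluene.

Charges are IAO charges. The labelled atoms are the six ring atoms as drawn, C3, C2, C4, N9, N5 and C8, and the bonds that change at them are C8-N5 and C4-N9, which break, C8-C3 and C2-C4, which rise to double bonds, C3-C2, which drops to a single bond, and N9-N5, which goes to a triple bond. The labelled atoms bear about as much charge, whatever its sign, at the transition state as at the reactant end of the path. In every 100 steps computed alike whose labelled atoms bear about as much charge, signs aside, at the transition state, acetonitrile in the conductor-like model lowers the barrier in 51, raises it in 16 and leaves it about the same in 33: this step belongs to the 16 with the higher barrier; in SMD acetonitrile raises this step's barrier.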